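In `O=C(C(F)(F)F)[C:5]#[N+:8][S-:4].c1coc([CH:3]=[O:9])n1>>O=C(C(F)(F)F)[C:5]1=[N:8][S:4][C@@H:3](c2ncco2)[O:9]1` two bonds have to be made, C5-O9 and S4-C3, while two bonds already present change their order, C5-N8 and O9-C3. Nothing leaves: every atom of the two molecules on the left stands in the one product on the right.

The step drawn here, read from left to right, is a 1,3-dipolar cycloaddition of a nitrile sulfide to a carbonyl group.

What does the nitrile sulfide bring to the step? It brings a chain of three atoms, C5, N8 and S4. C5 is joined to N8 by a triple bond, N8 is joined to S4 by a single bond, and the drawing puts a formal positive charge on N8 and a formal negative charge on S4.

What sits on the ends of that chain? S4 carries no further group. C5 carries a trifluoroacetyl group, so the atom next to C5 is a carbonyl carbon, and that carbon holds a trifluoromethyl group.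

What does the other molecule bring? It is an aldehyde, and its carbonyl group is C3 doubly bonded to O9. C3 carries one hydrogen and an oxazole ring. The ring is attached through its carbon that lies between the ring oxygen and the ring nitrogen. O9 carries nothing else.

Which end of the chain meets which end of the carbonyl group? The sulfur end goes to the carbonyl carbon, where the new bond S4-C3 forms. The carbon end goes to the carbonyl oxygen, where the new bond C5-O9 forms.

What becomes of the multiple bonds? C5-N8 drops to a double bond, and O9-C3 drops to a single bond. Both formal charges are gone from the drawing of the product.

What does the product look like? Its new ring has five members, C5, N8, S4, C3 and O9. C5 keeps its trifluoroacetyl group and now has a double bond to N8 and a single bond to O9. C3 now holds four different neighbours, namely hydrogen, the oxazole ring, S4 and O9, and the product is drawn with one configuration at this centre. The trifluoroacetyl carbonyl group and the oxazole ring are drawn the same on both sides of the arrow.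

How far a bond has come means the share that it has made of its change in Wiberg bond order between the path's two ends; energies are electronic, at B3LYP-D3(BJ)/def2-SVP, in the gas phase, counted from the complex of the two partners. 11.2 kcal/mol up to the saddle point, -20.6 kcal/mol from end to end of the path. The saddle point has C5-O9 at 1.90 Å (bond order 0.35) and S4-C3 at 2.71 Å (bond order 0.27).

At the saddle point the two forming bonds have come 32% of their way on the mean; its class, 60 steps computed alike, has a median of 32%, with eight of ten from 29% to 34%: this step lies inside that span. Cut in two at their median reaction energy, -23.5 kcal/mol, these steps stand so: the more downhill half has its saddle points at a median of 31%, the other half at 32%: within a point of each other: in this class the two halves do not part; this step is of the less downhill half. Three classes, computed alike and ordered by their median reaction energies, each with that median and, behind it, the median of how far the bonds have come at its saddle points: 68 steps of the kind a 1,3-dipolar cycloaddition of a nitrile oxide to a thiocarbonyl group: -35.1 kcal/mol, 23%; this step's own class, 60 steps: -23.5 kcal/mol, 32%; 67 steps of the kind a sulfoxide syn elimination: +1.4 kcal/mol, 50%. Within 3 points of the median of this step's class: there lie eight of ten or more of its steps, and so much a next step of the class has to allow for. For steps of this kind the more reliable ωB97M-V/def2-TZVP puts the reaction energy about 13 kcal/mol lower than B3LYP-D3(BJ)/def2-SVP does, which would make it about -34 kcal/mol for this step. At ωB97M-V/def2-TZVP the median reaction energy for this step's class would be about -36 kcal/mol in place of -23.5 kcal/mol. At ωB97M-V/def2-TZVP the median reaction energy for the 1,3-dipolar cycloaddition of a nitrile oxide to a thiocarbonyl group would be about -45 kcal/mol in place of -35.1 kcal/mol. At ωB97M-V/def2-TZVP the median reaction energy for the sulfoxide syn elimination would be about +10 kcal/mol in place of +1.4 kcal/mol.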